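On first sight of the structures stands this drawing: `O=[C:1]1[CH2:7][C@H:3](c2ccncc2)[O:2]1>>O=[C:1]=[O:2].c1cc([CH:3]=[CH2:7])ccn1`. As drawn, from left to right, this step is a loss of carbon dioxide from a beta-lactone ([2+2] cycloreversion to an alkene). The forecaster thought that C3-O2 should be the weaker of the two ring bonds that must break. It expected that bond to stretch much further than C7-C1, which should lag behind.

What can a sceptic accept from the drawing alone? The ring on the left has four atoms: C1, C7, C3 and O2. C1 also carries the carbonyl oxygen, and C3 carries a pyridine ring whose nitrogen stands para to the point of attachment. Two bonds break, C7-C1 and C3-O2. C7-C3 rises to a double bond in the alkene, and O2-C1 rises to a double bond in carbon dioxide. Everything beyond this has to be inferred or computed.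

The forecaster reasoned that cleavage of C3-O2 would leave partial positive charge on C3. It expected the pyridine ring to delocalize that charge. The forecaster thought that the ring nitrogen should weaken this help somewhat, but it still expected the aryl group to lower the barrier. The forecaster reasoned that the alkene would conjugate with the aromatic ring and that carbon dioxide would be very stable. It expected a strongly exothermic reaction, and it inferred a pull toward an early transition state. The forecaster argued that breaking two bonds should keep that point from being very early. It concluded that the transition state should be central, and it guessed a barrier and a length for each breaking bond.

Each of these claims needs a test, and the height of the climb is the obvious place to begin. The level is ωB97X-D/def2-TZVP//B3LYP-D3(BJ)/def2-SVP in the gas phase and the energies are given in enthalpy, unless something else is named; a barrier is counted from the reactant at its lowest located minimum. The calculation gives a 38.4 kcal/mol barrier in enthalpy above the reactant at its lowest located minimum at ωB97X-D/def2-TZVP//B3LYP-D3(BJ)/def2-SVP in the gas phase. The blind forecast of 35.0 kcal/mol for the barrier in enthalpy above the reactant at its lowest located minimum at ωB97X-D/def2-TZVP//B3LYP-D3(BJ)/def2-SVP in the gas phase came out 3.4 kcal/mol too low. And what separates the two ends of the step? Here the computed answer is a reaction energy of -13.7 kcal/mol in enthalpy between the separate, relaxed molecules of the two sides at ωB97X-D/def2-TZVP//B3LYP-D3(BJ)/def2-SVP in the gas phase.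

Next comes the structure at the top of that climb. Is it a genuine saddle point, and which atoms move in its mode? The optimised structure has a single imaginary frequency of 806i cm-1. C7-C1 makes up 74% of the stretching of the two breaking bonds in the imaginary mode, and C3-O2 makes up 26% of the stretching of the two breaking bonds in the imaginary mode.

How far apart have the atoms of each breaking bond moved? Take the carbon-carbon bond of the ring. The path starts from a C7-C1 distance of 1.53 Å at the reactant end of the path and reaches a C7-C1 distance of 1.75 Å at the transition state. The forecast of 1.80 Å for C7-C1 came out 0.05 Å too long, which counts as a hit. Now take the carbon-oxygen bond of the ring. The path starts from a C3-O2 distance of 1.46 Å at the reactant end of the path and reaches a C3-O2 distance of 2.20 Å at the transition state. The forecast of 2.10 Å for C3-O2 came out 0.10 Å too short, which counts as a hit.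

A distance is only one measure of a bond, and a careful reader will want a second one. The charges are IAO charges and the bond orders are of Wiberg's kind, in the IAO basis, at B3LYP-D3(BJ)/def2-SVP. For the two breaking bonds, the saddle point has a C7-C1 bond order of 0.60 at the transition state and a C3-O2 bond order of 0.18. What of the two ring bonds that end up double? The same structure has a C7-C3 bond order of 1.23 and an O2-C1 bond order of 1.49.

Where does the charge stand on the carbon dioxide fragment? On the ring oxygen, the path goes from a charge of -0.36 e on O2 at the reactant end of the path to a charge of -0.51 e on O2 at the transition state. On the carbonyl carbon, it goes from a charge of 0.53 e on C1 at the reactant end of the path to a charge of 0.57 e on C1 at the transition state.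

Is there an intermediate to look for between the two ends? Along the path the bonds change in one stage. And do the two breaking bonds keep pace? Along the path C7-C1 lags behind C3-O2, with a synchronicity of 0.63 at the transition state.

One question remains: where on the path does the saddle point stand? C7-C1 has made 36% of its change in bond order at the transition state, and C3-O2 has made 80% of its change in bond order. On average the two breaking bonds stand at 58% of their change in bond order. The blind forecast that the transition state would be central holds: the saddle point is central.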